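The groups at the reacting atoms can be read directly from the drawn reaction: `C[C:3]([N+](=O)[O-])=[CH2:8].Fc1c(F)c(F)c([C:6](=[O:4])[O:2][OH:7])c(F)c1F>>C[C@:3]1([N+](=O)[O-])[CH2:8][O:7]1.Fc1c(F)c(F)c([C:6]([OH:4])=[O:2])c(F)c1F`. As drawn, from left to right, this step is an epoxidation of an alkene by a peracid (the Prilezhaev reaction).

The alkene `[CH2:8]=[C:3](C)[N+](=O)[O-]` has an unsymmetrically substituted double bond. One end, C3, carries a methyl group and a nitro group, the latter attached through its nitrogen. The other end, C8, is a methylene carrying two hydrogens. No hydrogen stands on C3. The peracid `[O:4]=[C:6]([O:2][OH:7])c1c(F)c(F)c(F)c(F)c1F` has a benzene ring with five fluorine atoms, one on every ring carbon except the one that bears C6. Two of these fluorine atoms therefore stand on the ring carbons directly next to the carbon bearing C6. C6 is the carbonyl carbon, double-bonded to O4 and single-bonded to O2. O2 is joined to O7 through the peroxide link, and O7 bears H7.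

O7 is the oxygen that the alkene receives. C8-O7 forms and C3-O7 forms, and C8-C3 drops to a single bond. On the peracid side, O7-O2 breaks and O7-H7 breaks. H7-O4 forms. Within the carboxyl unit, C6-O4 drops to a single bond and O2-C6 rises to a double bond. O2, a peroxide oxygen in the peracid, is thus the carbonyl oxygen of the acid, and O4, a carbonyl oxygen in the peracid, is its hydroxyl oxygen.

New in the product `C[C@:3]1([N+](=O)[O-])[CH2:8][O:7]1` is a three-membered ring of C3, C8 and O7. C3 now bears the methyl group, the nitro group, C8 and O7, and it is drawn with one defined configuration; C8 bears two hydrogens, C3 and O7. The other product is pentafluorobenzoic acid, `O=C(O)c1c(F)c(F)c(F)c(F)c1F`.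

Counted from the separated molecules; in this class two molecules meet at the saddle point; all at B3LYP-D3(BJ)/def2-SVP, geometries and harmonic frequencies too, as ideal gases at 298.15 K and 1 atm each. From electronic to Gibbs free energy a barrier adds three changes: zero-point energy, thermal enthalpy, and entropy times minus the temperature. 14.9 kcal/mol in electronic energy, 25.6 kcal/mol in free energy: a correction of +10.7 kcal/mol. Two molecules become one unit at the saddle point, so free motion turns into vibration: the entropy term alone comes to +11.0 kcal/mol. Four in five of 177 counted reactions of the class show a correction from +10.2 kcal/mol to +11.8 kcal/mol, median +10.8 kcal/mol; here it lies inside that range. Among these reactions a correction of +10.8 kcal/mol brought the electronic barrier to the one in free energy, within a margin of 1.0 kcal/mol, in at least four cases in five. 14.9 kcal/mol plus 10.8 kcal/mol makes 25.7 kcal/mol; computed: 25.6 kcal/mol; the gap, 0.1 kcal/mol, lies inside the margin.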